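The reactant `[H]/[N:6]=[C:2]1\[O:1][CH2:3][CH2:7][CH2:4]1` is a five-membered ring. Its ring oxygen O1 sits between the methylene carbon C3 and the carbon C2. C2 also carries the exocyclic nitrogen N6, drawn with a double bond and bearing one hydrogen. On the other side of C2 stands the methylene C4, and C7 links C4 to C3.

What has to happen to reach `[CH2:3]=[CH2:7]` and `[O:1]=[C:2]1[CH2:4][NH:6]1`? The two-carbon unit of C3 and C7 must leave the ring. C3-O1 breaks and C4-C7 breaks, while C7-C3 rises to a double bond. What remains closes again: N6-C4 forms and gives a three-membered ring of N6, C2 and C4. In that ring N6-C2 drops to a single bond, and C2-O1 rises to a double bond. At the saddle point the reacting atoms form a ring of six atoms.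

The saddle point and the minima on both sides of it were optimised at B3LYP-D3(BJ)/def2-SVP, and every other level enters as a single point on those geometries. How much does the barrier of this step move when the level changes? A convention comes before any energy: what follows is electronic energy at B3LYP-D3(BJ)/def2-SVP in the gas phase wherever nothing else is named, with each barrier counted from the minimum at the reactant end of the path.

What does the dispersion term do to the barrier? The calculation gives a direct statement: at B3LYP-D3(BJ)/def2-SVP, in electronic energy, the D3(BJ) dispersion term moves the barrier, counted from the minimum at the reactant end of the path, by 0.4 kcal/mol, which counts as about the same.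

What does the change to the other level do? Here the calculation finds that, in electronic energy in the gas phase, the change from B3LYP-D3(BJ)/def2-SVP to M06-2X/def2-TZVP//B3LYP-D3(BJ)/def2-SVP raises the barrier, counted from the minimum at the reactant end of the path, by 6.1 kcal/mol.

How high is the barrier itself at each of the three levels? The calculation finds that, on the geometries optimised at B3LYP-D3(BJ)/def2-SVP, the saddle point's and those of the minima on both sides, the barrier in electronic energy above the minimum at the reactant end of the path in the gas phase comes to 87.3 kcal/mol at B3LYP-D3(BJ)/def2-SVP, 87.8 kcal/mol at B3LYP/def2-SVP and 93.4 kcal/mol at M06-2X/def2-TZVP.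

Where does the product pair lie against the reactant? At the geometry's own level the calculation gives a reaction energy of 55.1 kcal/mol in electronic energy between the minima at the two ends of the path at B3LYP-D3(BJ)/def2-SVP in the gas phase. Next comes a reaction energy of 53.1 kcal/mol in electronic energy between the minima at the two ends of the path at B3LYP/def2-SVP//B3LYP-D3(BJ)/def2-SVP in the gas phase. The calculation then gives a reaction energy of 55.1 kcal/mol in electronic energy between the minima at the two ends of the path at M06-2X/def2-TZVP//B3LYP-D3(BJ)/def2-SVP in the gas phase.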